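Which bonds does the step `C[Si](C)(C)[CH:2]=[N+:9]=[N-:1].FC(F)[C:7]#[CH:3]>>C[Si](C)(C)[C@@H:2]1[N:9]=[N:1][C:7](C(F)F)=[CH:3]1` make and unmake, and where does this step stand within its class? In the diazo compound `C[Si](C)(C)[CH:2]=[N+:9]=[N-:1]`, a trimethylsilyl group and a hydrogen sit on C2, the carbon at one end of the chain C2, N9, N1; N9 carries a formal positive charge, and the terminal nitrogen N1 carries a formal negative charge. In the alkyne `[CH:3]#[C:7]C(F)F`, C7 carries a difluoromethyl group and C3 carries a hydrogen. The step drawn here, read from left to right, is a 1,3-dipolar cycloaddition of a diazo compound to an alkyne. The product `C[Si](C)(C)[C@H:2]1[CH:3]=[C:7](C(F)F)[N:1]=[N:9]1` holds a ring of five atoms, C2, N9, N1, C7 and C3, and it carries no formal charge. Two bonds are new on the product side. C2-C3 forms, joining the carbon with the silyl group to the hydrogen-bearing end of the alkyne. N1-C7 forms, joining the terminal nitrogen to the carbon with the difluoromethyl group. No bond breaks in the drawing: C2-N9 drops to a single bond, and C3-C7, a triple bond in the alkyne, is a double bond in the product. In the product, C2 has four different neighbours, namely silicon, hydrogen, N9 and C3, and it is drawn with a defined configuration. Electronic energies in the gas phase are used throughout; one set of geometries, optimised at B3LYP-D3(BJ)/def2-SVP, serves both levels; each reaction energy is taken between the separate, relaxed molecules of the two sides. At B3LYP-D3(BJ)/def2-SVP this step's reaction energy is -61.7 kcal/mol; at B3LYP-D3(BJ)/def2-TZVP it is -54.6 kcal/mol: a shift of +7.1 kcal/mol. In this class, with 479 steps counted, the median shift is +5.4 kcal/mol, with eight of ten between +4.5 kcal/mol and +7.5 kcal/mol; among those counted, this step lies inside that span. As to a further step of the class, the reaction energy at B3LYP-D3(BJ)/def2-TZVP is estimated as the one at B3LYP-D3(BJ)/def2-SVP plus 5.4 kcal/mol, with a margin of 2.1 kcal/mol, that span's farthest reach from its median; such a margin covers the move from one level to the other and says nothing of the error left at the second. Worked on this step, -61.7 kcal/mol plus 5.4 kcal/mol makes -56.3 kcal/mol; at B3LYP-D3(BJ)/def2-TZVP the calculation gives -54.6 kcal/mol, 1.7 kcal/mol away, inside the margin.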